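Question: for the rearrangement `N[c:9]1[nH][nH:3][c:5](=[O:2])[cH:7]1>>N[C:9]1([CH:7]=[C:5]=[O:2])N[NH:3]1`, how high is the barrier at each of the levels applied to the same set of optimised structures, and how does each level's value stand against that of the level at which the structures were found?

Answer. N3-C9 forms and N3-C5 breaks. These are the two bonds that the drawn structures require to be made and broken. In the reactant `N[c:9]1[nH][nH:3][c:5](=[O:2])[cH:7]1`, N3 is a ring nitrogen bonded to the carbonyl carbon C5, and C5 carries O2 and is joined to C7, which in turn is joined to C9, the carbon that bears the amino group. The reactant ring has five members. In the product `N[C:9]1([CH:7]=[C:5]=[O:2])N[NH:3]1`, N3 has left C5 and is attached to C9, so C9 now belongs to a three-membered ring made of one carbon and two nitrogens. The chain C7, C5, O2 hangs from C9 as a side chain. As drawn, C9-C7 drops to a single bond and C5-C7 rises to a double bond, which leaves C5 doubly bonded on both sides.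

At the saddle point, four of the five labelled atoms form a ring, and C5-O2, a bond that is drawn double on both sides and changes only in its computed order, lies outside that ring. N3 travels from one end of the C5, C7, C9 chain to the other.

What is open is a matter of energies. How high does the saddle point stand above the reactant minimum? What does each of the other levels give when applied as a single point to the optimised saddle point and minima? And what does the reaction itself cost from one minimum to the other?

A convention is needed for all of this: the level is B3LYP-D3(BJ)/def2-SVP in the gas phase and the energies are given in electronic energy, unless something else is named; a barrier is counted from the minimum at the reactant end of the path.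

For the barriers, with the saddle point and the minima on both sides kept as optimised at B3LYP-D3(BJ)/def2-SVP, the barrier in electronic energy above the minimum at the reactant end of the path in the gas phase comes to 81.4 kcal/mol at B3LYP-D3(BJ)/def2-SVP, 81.4 kcal/mol at B3LYP/def2-SVP, 80.6 kcal/mol at M06-2X/def2-TZVP and 79.2 kcal/mol at ωB97M-V/def2-TZVP.

The reaction energies come next, in the same order of levels. The geometry's own level yields a 57.1 kcal/mol reaction energy in electronic energy between the minima at the two ends of the path at B3LYP-D3(BJ)/def2-SVP in the gas phase. The single points then give a 56.7 kcal/mol reaction energy in electronic energy between the minima at the two ends of the path at B3LYP/def2-SVP//B3LYP-D3(BJ)/def2-SVP in the gas phase. After it stands a 50.1 kcal/mol reaction energy in electronic energy between the minima at the two ends of the path at M06-2X/def2-TZVP//B3LYP-D3(BJ)/def2-SVP in the gas phase. The remaining value is a 51.3 kcal/mol reaction energy in electronic energy between the minima at the two ends of the path at ωB97M-V/def2-TZVP//B3LYP-D3(BJ)/def2-SVP in the gas phase.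

Now the shifts of the barrier against the geometry's own level, one level at a time. In electronic energy in the gas phase, the change from B3LYP-D3(BJ)/def2-SVP to B3LYP/def2-SVP//B3LYP-D3(BJ)/def2-SVP moves the barrier, counted from the minimum at the reactant end of the path, by 0.0 kcal/mol, which counts as about the same. In electronic energy in the gas phase, the change from B3LYP-D3(BJ)/def2-SVP to M06-2X/def2-TZVP//B3LYP-D3(BJ)/def2-SVP moves the barrier, counted from the minimum at the reactant end of the path, by 0.8 kcal/mol, which counts as about the same. In electronic energy in the gas phase, the change from B3LYP-D3(BJ)/def2-SVP to ωB97M-V/def2-TZVP//B3LYP-D3(BJ)/def2-SVP lowers the barrier, counted from the minimum at the reactant end of the path, by 2.2 kcal/mol.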